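Start with the groups around the reacting atoms in `CC(=O)[N-:1][N+:2](C)=[CH2:3].[CH:8]#[CH:7]>>CC(=O)[N:1]1[N:2](C)[CH2:3][CH:8]=[CH:7]1`. What sits on N1? An acetyl group, its carbonyl carbon bonded directly to N1, and N1 carries the formal negative charge. What sits on N2? A methyl group, and N2 carries the formal positive charge. N2 is also double-bonded to C3, a methylene end with two hydrogens and no other group. So you are looking at a chain of three atoms, N1, N2 and C3, with opposite formal charges on the two neighbouring nitrogens. The other partner is acetylene: C7 and C8, joined by a triple bond, each bearing one hydrogen.

What can these two molecules do to each other? Look at the ends. The chain ends in N1 and C3, and the triple bond ends in C7 and C8. Join end to end, and C3-C8 forms and N1-C7 forms in the same step, so a ring closes. Two bonds form, and no bond breaks as drawn. What becomes of the multiple bonds? C3-N2 drops to a single bond, and C8-C7 goes from a triple to a double bond. The two nitrogens stay bonded to each other, N1 keeps its acetyl group and N2 keeps its methyl group. Neither nitrogen carries a formal charge any more.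

What do you get? The product `CC(=O)[N:1]1[CH:7]=[CH:8][CH2:3][N:2]1C` has a five-membered ring of two nitrogens and three carbons. Walk round it from N1: you meet N2, then C3, then C8, then C7, and you are back at N1.

How high is the barrier to this step?

No structure was relaxed in a solvent: each number there rests on single points at the gas-phase geometries and is set against the gas phase; energies are electronic, at B3LYP-D3(BJ)/def2-SVP, the barrier counted from the complex of the two partners; 0.5 kcal/mol or less counts as about the same. The calculation gives this step a barrier of 10.3 kcal/mol in the gas phase. With the conductor-like model, acetonitrile raises the barrier by 1.4 kcal/mol; toluene raises it by 0.8 kcal/mol. With SMD, acetonitrile raises the barrier by 0.6 kcal/mol; toluene raises it by 0.1 kcal/mol: the second counts as about the same as in the gas phase. For acetonitrile SMD leaves the barrier 0.8 kcal/mol below the conductor-like model's, the larger of the two gaps between the models. The charges are IAO charges. The labelled atoms are the nitrogens N1 and N2 and the methylene carbon C3 on one side and the acetylene carbons C7 and C8 on the other; at them C3-C8 and N1-C7 form, C3-N2 drops to a single bond, and C8-C7 goes from a triple to a double bond. Signs aside, the labelled atoms bear 0.18 e less charge at the transition state than at the reactant end of the path. In every 100 steps computed alike whose labelled atoms bear over 0.10 e less charge, signs aside, at the transition state, acetonitrile in the conductor-like model lowers the barrier in 31, raises it in 33 and leaves it about the same in 36: this step belongs to the 33 with the higher barrier; in SMD acetonitrile raises this step's barrier.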